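The forecaster could see the structures, the bonds that change, the level and the medium; it could see no number of the calculation.

The step as drawn is `C[N:8]=[N+:5]=[N-:3].CC(=O)[C:6]#[CH:1]>>CC(=O)[c:6]1[n:3][n:5][n:8](C)[cH:1]1`. As drawn, from left to right, this step is a 1,3-dipolar cycloaddition of an azide to an alkyne. Partner A is `C[N:8]=[N+:5]=[N-:3]`, which bears N3, N5 and N8, and partner B is `[CH:1]#[C:6]C(C)=O`, which bears C1 and C6.

In the drawing, N8 carries the methyl group and N3 is the terminal nitrogen of the chain. C6 carries the acetyl group and C1 is the terminal carbon with its hydrogen. N8-C1 and N3-C6 are the two bonds that form, and they close a ring of five atoms.

How high should the barrier be? The forecaster judged the acetyl group a strong acceptor on the alkyne, and it reasoned that the filled azide orbital would donate into the empty alkyne orbital. It expected the largest coefficients on N3 and on C1, which would favour pairing those two atoms, but it was mistaken about N3: the filled azide orbital is largest on the substituted nitrogen, N8. From that mistaken premise the forecaster concluded that the pairing as drawn, in fact the matched one, would be a mismatch with less orbital stabilization. It inferred that this supposed mismatch would raise the barrier.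

What should the two forming bonds look like at the transition state? The forecaster mistakenly thought that N8-C1 would join the more nucleophilic end of the alkyne side to the less reactive substituted nitrogen (C1 is in fact the electrophilic end of the alkyne, and N8 the nucleophilic end of the azide), and it expected that bond to be the shorter of the two. N3-C6 was expected to be the longer one since it would be directed at the carbon with the acetyl group. Both bonds should stay long at that point.

Where on the path should the transition state lie? The forecaster reasoned that the step would be strongly exothermic, and it concluded that the transition state would be early.

Now to the calculation, which starts from the saddle point itself. The optimised structure has a single imaginary frequency of 407i cm-1, and the path has a single stage.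

How high is the climb? The level is ωB97M-V/def2-TZVP//B3LYP-D3(BJ)/def2-SVP in the gas phase, the energies are given in electronic energy and a barrier is counted from the separated molecules, unless something else is named. The cost of bending the two partners comes before anything else: the electronic distortion energy of partner A at B3LYP-D3(BJ)/def2-SVP in the gas phase, 15.8 kcal/mol, is larger than that of partner B, 6.9 kcal/mol. The 15.8 kcal/mol of electronic energy to distort partner A, the 6.9 kcal/mol of electronic energy to distort partner B and the electronic interaction energy of -12.3 kcal/mol between them add up to the barrier of 10.4 kcal/mol in electronic energy above the separated molecules at B3LYP-D3(BJ)/def2-SVP in the gas phase.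

The same geometries can be taken through several methods. The barrier in electronic energy above the separated molecules in the gas phase, always with the saddle point and the minima on both sides as optimised at B3LYP-D3(BJ)/def2-SVP, comes to 10.4 kcal/mol at B3LYP-D3(BJ)/def2-SVP, 14.9 kcal/mol at B3LYP/6-31G(d), 13.8 kcal/mol at B3LYP-D3(BJ)/def2-TZVP, 14.0 kcal/mol at M06-2X/6-31G(d) and 15.8 kcal/mol at ωB97M-V/def2-TZVP. The blind forecast of 18.5 kcal/mol for the barrier in electronic energy above the separated molecules at ωB97M-V/def2-TZVP//B3LYP-D3(BJ)/def2-SVP in the gas phase lies 2.7 kcal/mol over the calculated value.

What of the forming bonds? The saddle point has N8-C1 measuring 2.06 Å at the transition state. The forecast of 2.20 Å for N8-C1 is 0.14 Å longer than the calculated value and counts as a hit.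

The other new bond appears as N3-C6 measuring 2.34 Å. The forecast of 2.32 Å for N3-C6 is 0.02 Å shorter than the calculated value and counts as a hit.

What lies at the end of the path? The new ring has N8-C1 measuring 1.35 Å at the product end of the path and N3-C6 measuring 1.37 Å. The whole step comes with a reaction energy of -82.0 kcal/mol at ωB97M-V/def2-TZVP//B3LYP-D3(BJ)/def2-SVP in the gas phase, in electronic energy, between the separate, relaxed molecules of the two sides.

Which way does charge go on the way up? Bond orders are Wiberg bond orders in the IAO basis and charges are IAO charges, at B3LYP-D3(BJ)/def2-SVP. Partner A has given up 0.09 e of charge at the transition state, and partner B has taken up 0.09 e of charge at the transition state.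

How far have the new bonds come at the saddle point? The bond order of N3-C6 at the transition state, 0.23, is smaller than that of N8-C1, 0.34. N8-C1 has covered 26% of the way to its product bond order at the transition state, and N3-C6 has covered 18% of the way to its product bond order. On average the two forming bonds stand at 22% of their change in bond order. The blind forecast that the transition state would be early holds: the transition state is early.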